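`C[Si](C)(C)O[C@H:5]1[CH2:8][N:3](C)[C:2]1=O`

Four bonds are in play in this step, C5-C2, C8-N3, C5-C8 and N3-C2, and the reaction as drawn is `C[Si](C)(C)O[C@H:5]1[CH2:8][N:3](C)[C:2]1=O>>C[N:3]=[C:2]=O.C[Si](C)(C)O[CH:5]=[CH2:8]`. None of the four joins atoms that stand apart in the reactant. The reactant `C[N:3]1[CH2:8][C@H:5](O[Si](C)(C)C)[C:2]1=O` is a four-membered ring, running C5, C8, N3, C2 and back to C5. C2 is the carbonyl carbon, N3 carries the methyl group, C8 is the ring methylene, and C5 carries one hydrogen and the trimethylsilyloxy group. C5 is the one stereocentre as drawn. Going round the ring, C5-C2 and C8-N3 are opposite edges, and these two bonds break. The other two edges stay: C5-C8 rises to a double bond, and N3-C2 rises to a double bond. Each of the four ring atoms thus parts with one ring neighbour and keeps the other, so the ring comes apart into two fragments of two ring atoms each.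

N3 and C2 leave as `C[N:3]=[C:2]=O`, in which C2 stands between two double bonds, one to N3 and one to its oxygen, and the methyl group is still on N3. C5 and C8 leave as `[CH2:8]=[CH:5]O[Si](C)(C)C`, in which the silyloxy group is still on C5 and C8 is a methylene end. No hydrogen moves between atoms, and the silicon-oxygen bond stays intact. Neither side of the reaction bears a formal charge, and neither product has a ring or a stereocentre. One molecule thus gives two. How high is the saddle point between the ring and the two fragments?

No structure was relaxed in a solvent: each number there rests on single points at the gas-phase geometries and is set against the gas phase; energies are electronic, at B3LYP-D3(BJ)/def2-SVP, the barrier counted from the minimum at the reactant end of the path; 0.5 kcal/mol or less counts as about the same. The calculation finds for this step a barrier of 57.5 kcal/mol in the gas phase. In acetonitrile the conductor-like model lowers the barrier by 0.2 kcal/mol and SMD leaves it unchanged to the tenth of a kcal/mol: both count as about the same as in the gas phase. In toluene the conductor-like model lowers the barrier by 0.1 kcal/mol and SMD raises it by 0.8 kcal/mol: the first counts as about the same as in the gas phase. Acetonitrile and toluene leave the barrier about where the other does, 0.1 kcal/mol apart, both in the conductor-like model. By charge is meant the IAO charge. The labelled atoms are, as drawn, C5, C8, N3 and C2, the four ring atoms of the reactant, and at them C5-C2 and C8-N3 break, and C5-C8 and N3-C2 rise to double bonds. Signs aside, the labelled atoms bear 0.20 e more charge at the transition state than at the reactant end of the path. Of every 100 steps computed alike whose labelled atoms bear over 0.10 e more charge, signs aside, at the transition state, acetonitrile in the conductor-like model lowers the barrier in 64, leaves it about the same in 20 and raises it in 16: this step is one of the 20 with about the same barrier; in SMD acetonitrile leaves this step's barrier about the same.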